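In `CC(C)(C)[C:2]1=[CH:5][CH2:8][N:6]=[N:7][CH2:4]1>>CC(C)(C)[C:2]([CH:5]=[CH2:8])=[CH2:4].[N:6]#[N:7]`, the bonds to be broken are C8-N6 and C4-N7, and the product side has no new bond between atoms that stand unbonded in the reactant. The step drawn here, read from left to right, is a retro-Diels-Alder loss of dinitrogen from a 3,6-dihydropyridazine to a diene. The reactant `CC(C)(C)[C:2]1=[CH:5][CH2:8][N:6]=[N:7][CH2:4]1` is a six-membered ring holding one carbon-carbon double bond and one nitrogen-nitrogen double bond. N6 and N7 are one doubly bonded pair of that ring, C2 and C5 the other. C8 is a methylene carbon between N6 and C5, and C4 is a methylene carbon between N7 and C2. C5 carries one hydrogen, and C2 carries the tert-butyl group, the one substituent of the ring. On the product side stand two molecules. One is dinitrogen, `[N:6]#[N:7]`, in which N7-N6 rises to a triple bond. The other is the open-chain diene `[CH2:8]=[CH:5][C:2](=[CH2:4])C(C)(C)C`, whose carbon chain runs C4, C2, C5, C8. In it C8-C5 rises to a double bond, C2-C4 rises to a double bond, and C5-C2 drops to a single bond. C4 and C8 are the two methylene ends of that chain. Only the level of the energy changes: the geometries are those of B3LYP-D3(BJ)/def2-SVP; a reaction energy is the difference between the separate, relaxed molecules of the two sides; the energies are electronic, in the gas phase. This step's reaction energy reads -27.0 kcal/mol at B3LYP-D3(BJ)/def2-SVP and -32.6 kcal/mol at ωB97M-V/def2-TZVP: the reaction energy shifts by -5.6 kcal/mol. Within the class, over 345 counted steps, the same change of level shifts the reaction energy by -5.0 kcal/mol in the median, by -6.5 kcal/mol to -3.4 kcal/mol in eight of ten; this step, one of those counted, lies inside that span. On a further step of the class, its reaction energy at B3LYP-D3(BJ)/def2-SVP less 5.0 kcal/mol stands for the one at ωB97M-V/def2-TZVP, give or take 1.6 kcal/mol, that span's farthest reach from its median; that margin is on the change of level alone. For this step the rule yields -27.0 kcal/mol less 5.0 kcal/mol, that is -32.0 kcal/mol; at ωB97M-V/def2-TZVP the calculation gives -32.6 kcal/mol, a gap of 0.6 kcal/mol, inside the margin.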